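`O=[C:8]1[CH2:6][CH2:3][CH2:1]1`

Cyclobutanone carries one group on its reacting atoms, the ketone oxygen on C8, and its reaction as drawn is `O=[C:8]1[CH2:6][CH2:3][CH2:1]1>>[CH2:1]=[CH2:3].O=[C:8]=[CH2:6]`. Sorted by what happens to the bonds, this step stands with steps that start from one molecule, from two public data sets, recomputed at one level, in which likewise two carbon-carbon bonds break and two carbon-carbon single bonds become double bonds. The class takes in which changing bonds share an atom and leaves out all else in a structure; in size the members go up to 10 non-hydrogen atoms. All four carbons of the ring are reacting atoms. C8 is the carbonyl carbon, with C6 and C1 as its neighbours in the ring, and both of these are methylene groups directly beside the carbonyl. C3, a methylene group as well, stands across the ring from C8 and is bonded to C6 and C1. No other substituent sits on the ring, and the reactant has six hydrogens, two on each methylene carbon. C8-C1 breaks and C6-C3 breaks, and these two ring bonds lie opposite each other. C8-C6 rises to a double bond, and C3-C1 rises to a double bond. The one ring gives two separate molecules. The new molecule `[CH2:1]=[CH2:3]` is ethylene, with C3 and C1 joined by their double bond and each bearing two hydrogens. The other, `[CH2:6]=[C:8]=O`, is ketene: C8 now bears two double bonds, one to oxygen and one to C6, and no hydrogen, while C6 bears two hydrogens. In this class one molecule passes through the saddle point; level, geometries and harmonic frequencies: B3LYP-D3(BJ)/def2-SVP, gas phase; both barriers count from the minimum at the reactant end of the path. The zero-point energy is the vibrational energy left at absolute zero; the saddle point's share less the starting point's is added to the electronic barrier. -2.3 kcal/mol: that is the correction of this step, whose barrier is 53.2 kcal/mol in electronic energy and 50.9 kcal/mol with zero-point energy. 63 steps counted for the class: a median correction of -3.1 kcal/mol, four in five between -4.4 kcal/mol and -2.0 kcal/mol; this step's correction lies inside that range. To estimate a further step of this class, take 3.1 kcal/mol off its electronic barrier and expect to be within 1.3 kcal/mol, as for at least four in five counted steps. The rule's answer for this step is 50.1 kcal/mol, the calculated barrier 50.9 kcal/mol; they part by 0.8 kcal/mol: inside the margin.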